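Note to self, read the drawing slowly. Bonds to sort out in `c1cc(CC)cc2c(c(C(NS(C3CC3)(=O)=O)=O)n(c12)Cc1c(F)ccc([c:7]1)OC[CH:6]=[CH2:8])-c1c([nH]ccc1)=O>>c1cc[nH]c(c1-c1c2cc(CC)ccc2n(c1C(NS(=O)(=O)C1CC1)=O)Cc1[c:7]2c(OC[CH:6][CH2:8]2)ccc1F)=O`: C8-C7 forms, C8-C6 falls to a single bond, and no drawn bond breaks. The change drawn is an attack of an aryl radical on an allyl group that makes a six-membered ring. In the reactant C7 is the ring carbon carrying the radical. One of its ring neighbours bears the oxygen of the allyloxy group. The other bears the methylene group that links this ring to the ring nitrogen of the fused bicycle, and the fluorine sits on the next ring carbon beyond that methylene-bearing one. C8 is the terminal methylene of the allyl group; C6 is the inner carbon, and a second methylene joins it to the oxygen. In the product C8 is a ring methylene between C7 and C6, and C6 carries the radical.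

Two questions for the transition state: how long is the forming bond there, and how far has the double bond stretched? The optimised saddle point shows a C8-C7 distance of 2.32 Å in the transition state, with C8-C6 measuring 1.35 Å at the saddle beside it. Reactant and product give the scale for C8-C6: C8-C6 at 1.32 Å at the path's start and C8-C6 at 1.48 Å at the path's product end. The finished ring has C8-C7 of length 1.51 Å at the product end of the path.

Then the energies: how high is the barrier, and where does the step finish? Both energies and geometries were computed with the neural network potential OrbMol v2. For the energies, the measure is gas-phase free energy (low modes treated after Grimme, 298 K, 1 atm), from the reactant-side minimum. Closing the ring faces a 7.9 kcal/mol barrier. The balance of the step comes to a -33.3 kcal/mol reaction energy from the first minimum to the last. The path started from one initial conformer. The potential was fitted to ωB97M-V with def2-TZVPD.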